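Look at the bonds to be made and broken in `O=C1CC[N+:2](=[CH2:1])[N-:8]1.C[Se][CH:6]=[CH2:7]>>C[Se][C@H:6]1[N:8]2C(=O)CC[N:2]2[CH2:1][CH2:7]1`: C1-C7 forms, N8-C6 forms, C1-N2 drops to a single bond, and C7-C6 drops to a single bond. As drawn, from left to right, this step is a 1,3-dipolar cycloaddition of an azomethine imine to an alkene. What does the azomethine imine look like? You have a five-membered ring of N2, N8, a carbonyl carbon and two methylene carbons, with the carbonyl carbon bonded to N8 and a methylene carbon bonded to N2. N2 carries the formal positive charge and a double bond to C1, a methylene end outside the ring; N8 carries the formal negative charge. And the alkene? Its terminal methylene is C7, while C6 bears the methylseleno group and one hydrogen. What is new in the product? A second five-membered ring closes through C1, C7, C6, N8 and N2, and the two rings share N2 and N8. C6 now bears selenium, N8, C7 and one hydrogen, and neither nitrogen carries a formal charge. Electronic energies in the gas phase, barriers from the separated molecules; both levels on geometries from B3LYP-D3(BJ)/def2-SVP. The path computed for this step runs through the endo saddle point, though the exo one is lower in energy. This step's barrier is 11.8 kcal/mol at B3LYP/def2-SVP and 2.3 kcal/mol at B3LYP-D3(BJ)/def2-SVP: it moves by -9.5 kcal/mol. The moves of 339 steps computed alike in its class have the median -9.6 kcal/mol; eight of ten moves range from -10.8 kcal/mol to -8.3 kcal/mol: this step lies inside that span. For a next step computed alike expect the barrier at B3LYP-D3(BJ)/def2-SVP within 1.3 kcal/mol of its barrier at B3LYP/def2-SVP plus the class's median: the sum lay that near in eight of ten or more of the steps counted. Left as they are, this step's two barriers are 9.5 kcal/mol apart; after the median is added the sum, 2.2 kcal/mol, stands 0.1 kcal/mol away, within the allowance. The 339 steps counted include this step.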